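The forecaster thought of a linear dipole meeting a polarized double bond. The step as drawn is `Cl[C:7]#[N+:4][N-:9]c1ccccc1.CNC(=O)[CH:5]=[CH2:8]>>CNC(=O)[C@H:5]1[C:7](Cl)=[N:4][N:9](c2ccccc2)[CH2:8]1`. As drawn, from left to right, this step is a 1,3-dipolar cycloaddition of a nitrile imine to an alkene. Partner A is `Cl[C:7]#[N+:4][N-:9]c1ccccc1`, which bears N4, C7 and N9, and partner B is `[CH2:8]=[CH:5]C(=O)NC`, which bears C5 and C8.

What can be read off the structures themselves? In partner A, N4 stands between C7, which bears chlorine, and N9, which bears a phenyl ring. As drawn, N4 carries the positive formal charge and N9 the negative one. In partner B, C8 is a methylene end, C5 bears one hydrogen and the amide carbonyl, and the amide nitrogen carries a methyl group. Two bonds form, C7-C5 and N9-C8. C5-C8 drops to a single bond, and N4-C7 drops from a triple to a double bond. The chain from C7 through N4 to N9 enters the new ring from one side, and C5 and C8 enter it from the other. The product holds a five-membered ring. Chlorine stays on C7, the phenyl ring stays on N9 and the amide group stays on C5.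

How hard should the step be? The forecaster reasoned that the chlorine on C7 and the phenyl ring on N9 would activate the dipole. It reasoned that the amide group would make partner B an electron-poor alkene. The filled orbital of the dipole should then meet the empty orbital of the alkene. The forecaster judged this a favorable pairing that would keep the barrier down.

Where on the path should the transition state lie? The dipole should bend only slightly out of linearity at that point. The alkene should hardly pyramidalize there. The forecaster concluded that the transition state would lie early, with both forming bonds long.

Which of the two forming bonds should be the shorter? The forecaster argued that C7 would be the more nucleophilic end and that the new bond to C5 would be the stronger bond. C7-C5 should therefore be the shorter of the two, and N9-C8 should stay at a longer distance.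

How high is the climb in the calculation? Unless something else is named, barriers are counted from the complex of the two partners and given in electronic energy, in the gas phase, at ωB97M-V/def2-TZVP//B3LYP-D3(BJ)/def2-SVP. The calculation arrives at a barrier that comes to 8.3 kcal/mol in electronic energy above the complex of the two partners at ωB97M-V/def2-TZVP//B3LYP-D3(BJ)/def2-SVP in the gas phase. The blind forecast of 12.5 kcal/mol for the barrier in electronic energy above the complex of the two partners at ωB97M-V/def2-TZVP//B3LYP-D3(BJ)/def2-SVP in the gas phase lies 4.2 kcal/mol over the calculated value.

What stands at the end of the path? The step closes with a reaction energy that comes to -67.5 kcal/mol in electronic energy between the minima at the two ends of the path at ωB97M-V/def2-TZVP//B3LYP-D3(BJ)/def2-SVP in the gas phase.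

What does reshaping each partner cost at the transition state? The electronic distortion energy of partner A at B3LYP-D3(BJ)/def2-SVP in the gas phase, 8.1 kcal/mol, is larger than that of partner B, 1.8 kcal/mol. Against that cost stands an electronic interaction energy of -13.6 kcal/mol between the two distorted partners at the transition state at B3LYP-D3(BJ)/def2-SVP in the gas phase.

What does the saddle point look like? It has the amide carbonyl group s-cis to the reacting C5-C8 double bond, and it carries a single imaginary frequency of 231i cm-1. Along the path the bonds change in one stage. On the carbon side, the optimised structure has a C7-C5 distance of 2.38 Å at the transition state, set against a C7-C5 distance of 1.52 Å at the product end of the path. The blind forecast of 2.25 Å for C7-C5 at the transition state is 0.13 Å shorter than the calculated value and counts as a hit.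

On the nitrogen side stands an N9-C8 distance of 2.42 Å, set against an N9-C8 distance of 1.47 Å at the product end of the path. The blind forecast of 2.45 Å for N9-C8 at the transition state is 0.03 Å longer than the calculated value and counts as a hit.

How far along the path is this point? Bond orders are Wiberg bond orders in the IAO basis and charges are IAO charges, at B3LYP-D3(BJ)/def2-SVP. The forming bonds stand at a C7-C5 bond order of 0.19 at the transition state and an N9-C8 bond order of 0.20. The two bonds of the partners stand at a C5-C8 bond order of 1.69 and an N4-N9 bond order of 1.43. The two forming bonds have made 20% of their change in bond order on average. The blind forecast that the transition state would be early holds: this is an early transition state.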